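The case under discussion is drawn as `CC/[C:1](C)=[S+:8]/[O-:5].COC(=O)[CH:2]=[CH2:3]>>CC[C@@:1]1(C)[S:8][O:5][C@@H:2](C(=O)OC)[CH2:3]1`. On the left, C1 carries one methyl and one ethyl group and no hydrogen, and it is doubly bonded to S8. S8 bears a formal positive charge and is singly bonded to O5, which bears a formal negative charge. C1, S8 and O5 thus make a chain of three atoms whose ends are C1 and O5. The other partner is an alkene with a single substituent: C2 carries a methyl ester group and one hydrogen, and C3 is a methylene end. The ester group is attached at C2, and none of its atoms bears a label.

The product as drawn says which end meets which. C1 is now bonded to C3, and O5 is bonded to C2, so the ester group stands on the carbon that carries O5, while the methyl and ethyl groups stand on the carbon that carries S8. The product ring holds five atoms, namely C1, C3, C2, O5 and S8, and nothing leaves the system. S8 and O5 remain bonded to each other, and both formal charges are gone from the product as drawn. C3 keeps its two hydrogens, C2 keeps its hydrogen, and C1 and C2 are both stereocentres.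

Reading the bonds, C1-C3 and O5-C2 are the two that form, C1-S8 drops to a single bond, and C3-C2 drops to a single bond. At the transition state of this step the reacting atoms form a ring of five atoms, and that structure is endo, with the ester carbonyl group s-cis to the reacting C3-C2 double bond. How high is the barrier of this step?

Each number in a solvent rests on single points at the gas-phase geometries, in electronic energy at B3LYP-D3(BJ)/def2-SVP, and is set against the gas phase; the barrier is counted from the complex of the two partners; up to 0.5 kcal/mol counts as about the same. For this saddle point the calculation gives a barrier of 17.3 kcal/mol in the gas phase. The conductor-like model lowers the barrier by 0.2 kcal/mol in acetonitrile and lowers it by 0.1 kcal/mol in toluene: both count as about the same as in the gas phase. SMD lowers the barrier by 0.7 kcal/mol in acetonitrile and lowers it by 0.6 kcal/mol in toluene. The conductor-like model and SMD lie within 0.5 kcal/mol of each other in the barrier, for each solvent. The charges are IAO charges. The labelled atoms as drawn are C1, S8 and O5 of the sulfur-bearing partner and C2 and C3 of the alkene: C1-C3 and O5-C2 form, C1-S8 drops to a single bond, and C3-C2 drops to a single bond. At the transition state the labelled atoms bear 0.40 e less charge, signs aside, than at the reactant end of the path. Of every 100 steps computed alike whose labelled atoms bear over 0.10 e less charge, signs aside, at the transition state, acetonitrile in the conductor-like model lowers the barrier in 31, leaves it about the same in 36 and raises it in 33: this step is one of the 36 with about the same barrier; in SMD acetonitrile lowers this step's barrier.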